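`c1ccc([C:5]2=[N:8][C@H:6](C3CC3)[CH2:1]2)cc1`

A: One bond has to break, C1-C6, and no bond has to be made between atoms that start apart. As drawn the reaction is `c1ccc([C:5]2=[N:8][C@H:6](C3CC3)[CH2:1]2)cc1>>c1ccc([C:5](/[N:8]=[CH:6]\C2CC2)=[CH2:1])cc1`.
B: And the other bonds of the ring?
A: C1-C5 rises to a double bond, N8-C6 rises to a double bond, and C5-N8 drops to a single bond.
B: What carries what in the reactant?
A: It holds a four-membered ring. C5 carries the phenyl group, C6 carries the cyclopropyl group and one hydrogen, C1 is the ring's methylene, and N8 is bonded to C5 and C6.
B: And on the other side of the arrow?
A: An open chain runs C1, C5, N8, C6. C1 is now a methylene end, C5 still holds the phenyl group, and C6 still holds the cyclopropyl group. Neither group has a bond that changes.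
B: How is the step classed?
A: As drawn, from left to right, this step is a four-electron ring opening of a 1-azetine.
B: What stays open is the shape of the path. How many stages does it have?
A: The path has a single stage.
B: Then the energies and the bond orders, please.
A: What follows is electronic energy at B3LYP-D3(BJ)/def2-SVP in the gas phase wherever nothing else is named, with each barrier counted from the minimum at the reactant end of the path. Bond orders are Wiberg bond orders in the IAO basis.
B: Take C1-C6 at a point on the way up.
A: 22% into the stretch of the path in which the bonds change, the electronic energy at B3LYP-D3(BJ)/def2-SVP in the gas phase stands at 28.6 kcal/mol above the minimum at the reactant end of the path; C1-C6 is 1.95 Å long (bond order 0.80).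
B: Where does the transition state lie?
A: The transition state lies at 45% of the stretch of the path in which the bonds change.
B: How high does it stand?
A: The calculation gives a barrier of 36.6 kcal/mol in electronic energy above the minimum at the reactant end of the path at B3LYP-D3(BJ)/def2-SVP in the gas phase. Right beside it comes a barrier of 40.2 kcal/mol in electronic energy above the minimum at the reactant end of the path at ωB97M-V/def2-TZVP//B3LYP-D3(BJ)/def2-SVP in the gas phase.
B: And how do the bond changes place it?
A: Judged by how far the bond changes have come, the transition state is central.
B: At what point of the stretch is C1-C6 half changed?
A: C1-C6 is half changed at 46% of the stretch of the path in which the bonds change.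
B: Then look at C1-C6 on the product side of the transition state.
A: 74% into the stretch of the path in which the bonds change, the electronic energy at B3LYP-D3(BJ)/def2-SVP in the gas phase stands at 26.0 kcal/mol above the minimum at the reactant end of the path; C1-C6 is 2.39 Å long (bond order 0.19). The point at 74% of that stretch is not the path's end: its energy stands 30.6 kcal/mol above the minimum at the product end of the path. The step has a -4.6 kcal/mol reaction energy in electronic energy between the minima at the two ends of the path at B3LYP-D3(BJ)/def2-SVP in the gas phase.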